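For the step `CC(=O)[N-:6]/[N+:3](C)=[N:8]/C(F)(F)F.FC(F)[C:7]#[CH:5]>>CC(=O)[N:6]1[N:3](C)[N:8](C(F)(F)F)[CH:5]=[C:7]1C(F)F`, how high is the barrier, how long are the two forming bonds at the transition state, and how far along the path does that transition state stand?

The forecaster thought at once that a dipole of three nitrogens should be high-lying and reactive. The step drawn here, read from left to right, is a 1,3-dipolar cycloaddition of an azimine to an alkyne. In detail, partner A is `CC(=O)[N-:6]/[N+:3](C)=[N:8]/C(F)(F)F`, which bears N3, N6 and N8, and partner B is `[CH:5]#[C:7]C(F)F`, which bears C5 and C7. N3 stands between N6 and N8 in the chain. N6 bears the acetyl group and a formal negative charge, N3 bears the methyl group and a formal positive charge, and N8 bears the trifluoromethyl group. C7 bears the difluoromethyl group and C5 bears a hydrogen. Two bonds form, N8-C5 and N6-C7, and the product has a ring of five atoms. N8-N3, drawn double in partner A, drops to a single bond, and C5-C7 goes from a triple to a double bond. N6-N3 is drawn single on both sides.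

The forecaster expected this reactivity to outweigh the pull of the acetyl and trifluoromethyl groups on the electrons of the dipole. It reasoned that the difluoromethyl group would lower the orbitals of partner B and keep the interaction favorable. From these points the forecaster guessed a barrier above the complex of the two partners. The forecaster reasoned that the anionic N6 should be the more nucleophilic end and that N6-C7 should be the more advanced bond. It expected the substituted carbon C7 to push back against a very short contact. The forecaster thought that N8 should be weakly nucleophilic under its trifluoromethyl group and that C5 should be the electrophilic end of partner B. It expected N8-C5 to lag slightly, and it guessed the two lengths accordingly. It judged that the two distances should stay fairly similar. It reasoned that the guessed barrier and a strongly exothermic ring closure should place the transition state midway along the path.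

In the calculation, the path runs in one stage, and along the path N8-C5 and N6-C7 change together. The saddle point has a single imaginary frequency of 353i cm-1. N8-C5 makes up 44% of the stretching of the two forming bonds in the imaginary mode, and N6-C7 makes up 56% of the stretching of the two forming bonds in the imaginary mode.

The optimised structure has N8-C5 at 2.14 Å at the transition state. The forecast of 2.25 Å for N8-C5 is 0.11 Å longer than the calculated value and counts as a hit. The other new bond comes in as N6-C7 at 2.19 Å. The forecast of 2.15 Å for N6-C7 is 0.04 Å shorter than the calculated value and counts as a hit.

How far have the bonds changed by this point? Charges are IAO charges and bond orders are Wiberg bond orders in the IAO basis, at B3LYP-D3(BJ)/def2-SVP. The two forming bonds carry a bond order of 0.33 for N8-C5 at the transition state and a bond order of 0.29 for N6-C7. Within partner A stand a bond order of 1.27 for N8-N3 and a bond order of 1.32 for N6-N3. Partner B has a bond order of 2.49 for C5-C7. N8-C5 stands at 32% of its change in bond order, and N6-C7 stands at 28% of its change in bond order. At the transition state, N8-C5 and N6-C7 are about equally far along. The two forming bonds have made 30% of their change in bond order on average at the transition state. The blind forecast that the transition state would be central does not hold: the transition state is early.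

The energies come next. Barriers are counted from the complex of the two partners; unless something else is named they are given in electronic energy, in the gas phase, at ωB97M-V/def2-TZVP//B3LYP-D3(BJ)/def2-SVP. The step as a whole carries a reaction energy in electronic energy between the minima at the two ends of the path at ωB97M-V/def2-TZVP//B3LYP-D3(BJ)/def2-SVP in the gas phase that comes to -62.6 kcal/mol. The geometry's own functional yields a 14.7 kcal/mol barrier in electronic energy above the complex of the two partners at B3LYP-D3(BJ)/def2-SVP in the gas phase. At the saddle point, the 13.7 kcal/mol of electronic energy to distort partner A, the 8.9 kcal/mol of electronic energy to distort partner B and the electronic interaction energy of -19.0 kcal/mol between them add up to the barrier of 3.6 kcal/mol in electronic energy above the separated molecules at B3LYP-D3(BJ)/def2-SVP in the gas phase. The depth of the complex is no sharp number here: in a double-zeta basis close partners borrow each other's basis functions, and that lowers both the complex and the transition state by a few kcal/mol against the separated molecules.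

The final question is the barrier itself. The answer comes as a 17.4 kcal/mol barrier in electronic energy above the complex of the two partners at ωB97M-V/def2-TZVP//B3LYP-D3(BJ)/def2-SVP in the gas phase. The blind forecast of 16.0 kcal/mol for the barrier in electronic energy above the complex of the two partners at ωB97M-V/def2-TZVP//B3LYP-D3(BJ)/def2-SVP in the gas phase lies 1.4 kcal/mol under the calculated value and counts as a hit.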